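Question: for the shift of the ethyl group from oxygen to nitrogen in `CCO/C(C)=N/O`, how high is the barrier, and how does the number depend on the level at which it is evaluated?

The bonds come from the labelled reaction, `C/[C:3](=[N:1]\O)[O:2][CH2:7]C>>C[C:3]([N:1](O)[CH2:7]C)=[O:2]`. C7-N1 forms and C7-O2 breaks. C7 is the methylene carbon of the ethyl group; in the reactant it is bonded to O2, and in `C[CH2:7][N:1](O)[C:3](C)=[O:2]` it is bonded to N1. Both O2 and N1 are attached to C3, the carbon that also bears a methyl group. N1 keeps its hydroxyl group throughout. As drawn, C3-O2 rises to a double bond and C3-N1 drops to a single bond. At the saddle point the reacting atoms N1, C3, O2 and C7 form a ring of four atoms, the methylene carbon passing between the two ends of the chain made of O2, C3 and N1.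

Before any energy, the convention: the level is B3LYP-D3(BJ)/def2-SVP in the gas phase and the energies are given in electronic energy, unless something else is named; a barrier is counted from the minimum at the reactant end of the path. The saddle point and the minima on both sides were optimised there, and every other level enters as a single point on those structures.

Three things are open. What does the dispersion term do to the barrier? What does each of the two other levels with the triple-zeta basis do to it? And which values result?

The dispersion term is taken up at the start: at B3LYP-D3(BJ)/def2-SVP, in electronic energy, the D3(BJ) dispersion term moves the barrier, counted from the minimum at the reactant end of the path, by 0.7 kcal/mol, which counts as about the same.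

Next comes the change of both method and basis set. Set against B3LYP-D3(BJ)/def2-SVP, M06-2X/def2-TZVP//B3LYP-D3(BJ)/def2-SVP raises the barrier, counted from the minimum at the reactant end of the path, by 8.4 kcal/mol, both in electronic energy in the gas phase.

The remaining level is treated in the same way. Set against B3LYP-D3(BJ)/def2-SVP, ωB97M-V/def2-TZVP//B3LYP-D3(BJ)/def2-SVP raises the barrier, counted from the minimum at the reactant end of the path, by 3.9 kcal/mol, both in electronic energy in the gas phase.

Now the barriers themselves, in the same order of levels. At the geometry's own level the ethyl shift has a 54.0 kcal/mol barrier in electronic energy above the minimum at the reactant end of the path at B3LYP-D3(BJ)/def2-SVP in the gas phase. With the dispersion term left out, the result is a 54.8 kcal/mol barrier in electronic energy above the minimum at the reactant end of the path at B3LYP/def2-SVP//B3LYP-D3(BJ)/def2-SVP in the gas phase. The single point that comes next yields a 62.4 kcal/mol barrier in electronic energy above the minimum at the reactant end of the path at M06-2X/def2-TZVP//B3LYP-D3(BJ)/def2-SVP in the gas phase. The final single point yields a 57.9 kcal/mol barrier in electronic energy above the minimum at the reactant end of the path at ωB97M-V/def2-TZVP//B3LYP-D3(BJ)/def2-SVP in the gas phase.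

What lies between the two minima? The geometry's own level finds a reaction energy of -13.6 kcal/mol in electronic energy between the minima at the two ends of the path at B3LYP-D3(BJ)/def2-SVP in the gas phase. Leaving the dispersion term out leads to a reaction energy of -12.9 kcal/mol in electronic energy between the minima at the two ends of the path at B3LYP/def2-SVP//B3LYP-D3(BJ)/def2-SVP in the gas phase. Then comes a reaction energy of -11.2 kcal/mol in electronic energy between the minima at the two ends of the path at M06-2X/def2-TZVP//B3LYP-D3(BJ)/def2-SVP in the gas phase. The series closes with a reaction energy of -12.1 kcal/mol in electronic energy between the minima at the two ends of the path at ωB97M-V/def2-TZVP//B3LYP-D3(BJ)/def2-SVP in the gas phase.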